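`O=[S:5]1(=O)[CH2:6][C:9](C(F)F)=[CH:8][C@H:1]1c1ccccc1>>O=[S:5]=O.FC(F)[C:9](=[CH2:6])/[CH:8]=[CH:1]\c1ccccc1`

`O=[S:5]1(=O)[CH2:6][C:9](Cl)=[CH:8][C@H:1]1c1ccccc1>>O=[S:5]=O.Cl[C:9](=[CH2:6])/[CH:8]=[CH:1]\c1ccccc1`

The two reactions shown share their class: either one, taken from left to right as drawn, is a cheletropic loss of sulfur dioxide from a 3-sulfolene to a diene.

The single change between the two structures stands on C9: the difluoromethyl member carries a difluoromethyl group there, the chloro member a chlorine atom. Each left-hand side is one molecule built on a five-membered ring. In that ring S5 holds two oxygen atoms and is bonded to C6 and C1; C6 is a methylene carbon, C9 is doubly bonded to C8, and C1 bears a phenyl group. Each right-hand side is two molecules: sulfur dioxide, which holds S5 and its two oxygen atoms, and an open-chain diene that runs from the methylene end C6 through C9 and C8 to C1. The same bonds change in both members. The bonds C6-S5 and C1-S5 break, and S5 is left with no bond to carbon. C6-C9 rises to a double bond, C8-C1 rises to a double bond, and C9-C8 drops to a single bond. The changed group stands on C9 on both sides, and C9 is itself one of the atoms whose bonds change. On the left-hand side that atom lies in the ring, next to C6 and two bonds from C1; on the right-hand side it is an inner carbon of the diene, joining C6-C9 and C9-C8.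

Right-hand side less left-hand side, taken between the separate, relaxed molecules of the two sides: that is either member's reaction energy; reaction energies are ranked with their signs, the more negative being the lower, and not ranked at 1.0 kcal/mol or less apart; neither the kind of energy nor the medium changes: each number is an electronic reaction energy in the gas phase; at neither level is a structure relaxed again: reactants and products stand as optimised at B3LYP-D3(BJ)/def2-SVP. The difluoromethyl member has a reaction energy of 17.6 kcal/mol at M06-2X/def2-TZVP, the chloro member one of 16.4 kcal/mol; the chloro member's reaction energy is the lower of the two, by 1.2 kcal/mol. The reaction energies at ωB97M-V/def2-TZVP are 18.5 kcal/mol (the difluoromethyl member) and 17.3 kcal/mol (the chloro member); the chloro member's reaction energy is the lower of the two, by 1.2 kcal/mol. The difference, the chloro member's reaction energy less the difluoromethyl member's, is what a formal exchange would cost or give: the chloro member's reaction forwards together with the difluoromethyl member's backwards. The step from M06-2X/def2-TZVP to ωB97M-V/def2-TZVP changes the reaction energy of the difluoromethyl member by +0.9 kcal/mol and that of the chloro member by +0.9 kcal/mol; the difference is -1.2 kcal/mol both times: unchanged to the tenth. For 397 pairs from 293 reactions of the class, the median sizes are 0.9 kcal/mol for the shift of a reaction energy and 0.2 kcal/mol for the change of a difference; in eight pairs out of ten the change stays at 0.5 kcal/mol or less; a lower member is named at M06-2X/def2-TZVP in 300 pairs; at ωB97M-V/def2-TZVP that member stays lower in 285, gives way in none, and the call is too close in 15; that count includes this pair. For one more pair from the class, take the difference at ωB97M-V/def2-TZVP to be its value at M06-2X/def2-TZVP: within 0.5 kcal/mol of that value eight times out of ten; the lower member stays the lower in 285 of 300 pairs that can be ranked; single reaction energies are shifted at least twice as much, 0.9 kcal/mol against 0.2 kcal/mol in the median; what is measured is the change of level, not the error of either level. The rule holds exactly here: the difference is the same to the tenth at both settings; and the chloro member keeps the lower reaction energy from M06-2X/def2-TZVP to ωB97M-V/def2-TZVP.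

How often such an estimate holds was counted on some computed cases of the class; for further cases it may hold less often.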